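The structures as drawn already name the atoms to watch. In `[CH:5]#[N+:9][NH-:1]` three atoms stand in a row: C5, which bears one hydrogen, is joined by a triple bond to N9, and N9 is joined by a single bond to N1. N9 carries the formal positive charge; N1 carries the formal negative charge and one hydrogen. In `O=[N+]([O-])c1ccc([C:4]#[CH:6])cc1` the triple bond lies between C4 and C6. C6 bears one hydrogen. C4 bears a benzene ring, and that ring carries a nitro group at the position opposite the alkyne.

The two molecules combine as follows: `[CH:5]#[N+:9][NH-:1].O=[N+]([O-])c1ccc([C:4]#[CH:6])cc1>>O=[N+]([O-])c1ccc(-[c:4]2[cH:5][n:9][nH:1][cH:6]2)cc1`. As drawn, from left to right, this step is a 1,3-dipolar cycloaddition of a nitrile imine to an alkyne.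

Two bonds form, C5-C4 and N1-C6. C5 ends up joined to C4 and N1 to C6, so a ring closes through C4, C5, N9, N1 and C6, five atoms in all. In that drawn ring the nitro-bearing benzene ring stands on C4, hydrogens stand on C5, C6 and N1, and N9 bears no hydrogen. The drawings leave the path itself open: the distances between the reacting atoms, the place of the transition state and its height.

The bond orders are of Wiberg's kind, in the IAO basis. The level is B3LYP-D3(BJ)/def2-SVP in the gas phase and the energies are given in electronic energy, unless something else is named; a barrier is counted from the complex of the two partners.

How far apart do C5 and C4, and N1 and C6, stand at the opening of the stretch in which the bonds change? At 3% of the stretch of the path in which the bonds change the electronic energy at B3LYP-D3(BJ)/def2-SVP in the gas phase is 7.4 kcal/mol above the complex of the two partners, with C5-C4 at 2.64 Å (bond order 0.07), N1-C6 at 2.51 Å (0.09).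

Where does the transition state joining C5 to C4 and N1 to C6 lie? The transition state lies at 23% of the stretch of the path in which the bonds change. Judged by how far the bond changes have come, the transition state is early. The path runs in one stage.

How high does the transition state for closing C5-C4 and N1-C6 stand? The calculation gives a barrier of 10.6 kcal/mol in electronic energy above the complex of the two partners at B3LYP-D3(BJ)/def2-SVP in the gas phase. Beside it stands a barrier of 12.1 kcal/mol in electronic energy above the complex of the two partners at ωB97M-V/def2-TZVP//B3LYP-D3(BJ)/def2-SVP in the gas phase.

What separates C5 from C4 and N1 from C6 at the close of the stretch? At 98% of the stretch of the path in which the bonds change the electronic energy at B3LYP-D3(BJ)/def2-SVP in the gas phase is 89.5 kcal/mol below the complex of the two partners, with C5-C4 at 1.49 Å (bond order 1.22), N1-C6 at 1.44 Å (1.20). The point at 98% of that stretch is not the path's end: its energy stands 16.3 kcal/mol above the minimum at the product end of the path. The step has a reaction energy of -105.8 kcal/mol in electronic energy between the minima at the two ends of the path at B3LYP-D3(BJ)/def2-SVP in the gas phase.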